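`CC([C:5](O)=[O:6])[CH2:4][CH:8](C)[OH:1]`

I start with the ring of reacting atoms at the saddle point. It has six members: O1, H1, O6, C5, C4, C8. I walk round it to be sure. O1 holds H1. H1 goes to O6. O6 sits on C5. C5 reaches for C4. C4 is tied to C8. C8 carries O1. The ring is closed.

The starting molecule is `CC([C:5](O)=[O:6])[CH2:4][CH:8](C)[OH:1]`. It has a hydroxyl group on C8 and a carboxylic acid group at C5. Now the bonds. O1-H1 breaks. O6-H1 forms. C8-C4 breaks. C4-C5 forms. C8-O1 rises to a double bond. C5-O6 drops to a single bond. I commit to that list.

What comes out? One fragment is `C[CH:8]=[O:1]`, built from C8 and O1. The other is `CC1[CH2:4][C:5]1(O)[OH:6]`, a three-membered carbon ring that bears two hydroxyl groups on C5.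

The saddle point and the minima on both sides were optimised at B3LYP-D3(BJ)/def2-SVP. The other levels are single points on those geometries. I need a convention next: energies are given in electronic energy at B3LYP-D3(BJ)/def2-SVP in the gas phase, unless something else is named, and a barrier is counted from the minimum at the reactant end of the path.

Two questions are open. What does each change of level do to the barrier? How high is the barrier at each level?

I take the shifts before the barriers. For one change of level, in electronic energy in the gas phase, the change from B3LYP-D3(BJ)/def2-SVP to M06-2X/def2-TZVP//B3LYP-D3(BJ)/def2-SVP raises the barrier, counted from the minimum at the reactant end of the path, by 1.9 kcal/mol. For the other, in electronic energy in the gas phase, the change from B3LYP-D3(BJ)/def2-SVP to ωB97M-V/def2-TZVP//B3LYP-D3(BJ)/def2-SVP raises the barrier, counted from the minimum at the reactant end of the path, by 4.2 kcal/mol.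

Now the barriers themselves, in the same order of levels. With the saddle point and the minima on both sides kept as optimised at B3LYP-D3(BJ)/def2-SVP, the barrier in electronic energy above the minimum at the reactant end of the path in the gas phase comes to 68.9 kcal/mol at B3LYP-D3(BJ)/def2-SVP, 70.8 kcal/mol at M06-2X/def2-TZVP and 73.1 kcal/mol at ωB97M-V/def2-TZVP.

Then the two ends of the path. How does the product minimum lie relative to the reactant minimum? At the geometry's own level the calculation finds a reaction energy in electronic energy between the minima at the two ends of the path at B3LYP-D3(BJ)/def2-SVP in the gas phase that comes to 42.9 kcal/mol. The next level in my order yields a reaction energy in electronic energy between the minima at the two ends of the path at M06-2X/def2-TZVP//B3LYP-D3(BJ)/def2-SVP in the gas phase that comes to 42.6 kcal/mol. The remaining single points come out with a reaction energy in electronic energy between the minima at the two ends of the path at ωB97M-V/def2-TZVP//B3LYP-D3(BJ)/def2-SVP in the gas phase that comes to 43.7 kcal/mol.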